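Bonds to make and break, read from `C[C:7]1=[CH:11][CH2:8][C:5](C2CCCC2)=[CH:1][CH2:6]1>>C[c:7]1[cH:11][cH:8][c:5](C2CCCC2)[cH:1][cH:6]1.[H][H]`: H8-H6 is the one new bond, and H8-C8 and C6-H6 are the two that are lost. The step drawn here, read from left to right, is a loss of dihydrogen from a cyclohexa-1,4-diene to an arene. The left side is one molecule, built on a six-membered carbon ring. Its double bonds are C11-C7 and C1-C5, and its single ring bonds are C8-C11, C8-C5, C7-C6 and C6-C1. C8 and C6 are the two methylene carbons, opposite each other in the ring. H8 is one of the pair on C8, and H6 is one of the pair on C6. A methyl group sits on C7, next to C6, and a cyclopentyl group sits on C5, next to C8. C11 and C1 carry one hydrogen each. The right side has two separate molecules: dihydrogen, made of H8 and H6, and the arene, a benzene ring with the methyl group on C7 and the cyclopentyl group para to it on C5. C8 and C6 end up with one hydrogen each. On the product side C8-C11, C8-C5, C7-C6 and C6-C1 gain double-bond character, and all six ring bonds are drawn alike, C11-C7 and C1-C5 included. Only the level of the energy changes: the geometries are those of B3LYP-D3(BJ)/def2-SVP; by reaction energy is meant the difference between the separate, relaxed molecules of the two sides; all energies are electronic energies in the gas phase. For this step the calculation gives a reaction energy of -0.1 kcal/mol at B3LYP-D3(BJ)/def2-SVP and of -2.2 kcal/mol at B3LYP-D3(BJ)/def2-TZVP: a shift of -2.1 kcal/mol. Among the 117 steps counted for this class, the median shift is -1.9 kcal/mol, with eight of ten between -2.1 kcal/mol and -1.6 kcal/mol; this step, one of those counted, lies at the lower end of that span. With a further step of this class in hand, the estimate of the reaction energy at B3LYP-D3(BJ)/def2-TZVP is the value at B3LYP-D3(BJ)/def2-SVP less 1.9 kcal/mol, usually to within 0.3 kcal/mol, that span's farthest reach from its median; what the margin covers is the shift's spread among the counted steps, not the error of either level. For this step the rule yields -0.1 kcal/mol less 1.9 kcal/mol, that is -2.0 kcal/mol, against -2.2 kcal/mol at B3LYP-D3(BJ)/def2-TZVP, 0.2 kcal/mol away, inside the margin.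

How often such an estimate holds was counted on some computed cases of the class; for further cases it may hold less often.

With the geometries unchanged, a better level, ωB97M-V/def2-TZVP, gives this step a reaction energy of +2.6 kcal/mol. In electronic energy the step is therefore uphill, not downhill.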